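The open-chain reactant in `C/[N:2]=[C:6](C)\[CH:1]=[CH:9]\N>>C[N:2]1[C:6](C)=[CH:1][CH:9]1N` carries a methyl group on N2, a second methyl group on C6 and an amino group on C9, while C1 and C9 each bear one hydrogen. Steps of two public data sets, computed anew, with the same pattern of forming, breaking and order-changing bonds between the same elements make up its class. Along the chain of `C/[N:2]=[C:6](C)\[CH:1]=[CH:9]\N`, an imine double bond joins N2 to C6, a single bond joins C6 to C1, and a carbon-carbon double bond joins C1 to C9. The two double bonds are conjugated, with C6 and C1 as the link between them. The amino nitrogen carries two hydrogens and stands outside the four reacting atoms, as do the carbons of both methyl groups. N2 and C9, the two ends of the chain, share no bond in the reactant. In this step those two ends join: the new bond C9-N2 forms. C1-C9 drops to a single bond, C6-C1 rises to a double bond, and C6-N2 drops to a single bond. No bond breaks outright, no hydrogen changes its atom, and reactant and product are isomers. What is new in `C[C:6]1=[CH:1][CH:9](N)[N:2]1C` is a four-membered ring of N2, C6, C1 and C9, with its one double bond between C6 and C1. N2 now bears three single bonds, to its methyl group, C6 and C9, and C9 bears the amino group, a hydrogen and N2 besides C1. C6 keeps its methyl group and C1 its hydrogen, and both are now the alkene carbons of the ring. Gas phase, electronic energies, barriers from the minimum at the reactant end of the path; the geometries come from B3LYP-D3(BJ)/def2-SVP. 45.0 kcal/mol at M06-2X/def2-TZVP, 43.3 kcal/mol at ωB97M-V/def2-TZVP: this step's barrier moves by -1.7 kcal/mol between the two. For that change the class's median is -1.6 kcal/mol over 261 steps computed alike; eight of ten lie between -2.2 kcal/mol and -1.2 kcal/mol; this step lies inside that span. A next step of this class computed alike: its barrier at M06-2X/def2-TZVP plus the class's median, give or take 0.6 kcal/mol, is what to expect at ωB97M-V/def2-TZVP: it held in eight of ten or more of these steps. For this step the sum is 43.4 kcal/mol and the barrier at ωB97M-V/def2-TZVP 43.3 kcal/mol: 0.1 kcal/mol apart, within the allowance; with nothing added the two barriers lie 1.7 kcal/mol apart; this step is one of the 261 steps counted.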